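In `C[S@@:3]([CH2:1][C:4](c1ccccc1Cl)=[CH2:9])=[O:7]>>C[S:3][O:7][CH2:9][C:4](c1ccccc1Cl)=[CH2:1]`, the sulfur S3 of the reactant carries a methyl group and a doubly bonded oxygen, O7, and its third bond runs to the methylene carbon C1. The reactant is a sulfoxide, drawn with a defined configuration at S3. C1 is joined to C4, and C4 is doubly bonded to the terminal methylene carbon C9. C1 and C9, the two ends of this three-carbon unit, each carry two hydrogens. C4, between them, bears a phenyl ring with a chlorine on the ring carbon next to the point of attachment. The methyl group on S3 and this chlorinated ring are the two groups that stand on reacting atoms. At the transition state, S3, O7, C9, C4 and C1 form a ring of five atoms. The C9-O7 bond forms and the C1-S3 bond breaks. The C4-C1 bond rises to a double bond, while C9-C4 and S3-O7 each drop to a single bond. The product is a sulfenate ester in which O7 joins S3 to C9, and C1 is now the methylene end of the carbon-carbon double bond.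

We have computed 32 reactions of this reaction's class ourselves and counted them into a card (the numbers of one class's reactions, counted together); as drawn, each of them is a [2,3]-sigmatropic rearrangement of an allylic sulfoxide or selenoxide (the Mislow-Evans type); all of them start from an allyl methyl sulfoxide with a group on the middle carbon or an (E) group on the far end carbon of the allyl part, or a sulfoxide with an unsubstituted allyl group and a carbon group other than methyl on sulfur; in all they have 11 to 15 non-hydrogen atoms. A barrier counts from the minimum at the reactant end of the path; all energies are electronic, at ωB97M-V/def2-TZVP//B3LYP-D3(BJ)/def2-SVP in the gas phase. The barriers on the card centre on a median of 24.4 kcal/mol and, for eight of ten, stay between 23.0 kcal/mol and 26.3 kcal/mol. Estimating each member by the median of all the others gives a mean absolute error of 1.3 kcal/mol, and 81% of the members come out within two kcal/mol. The estimate for this reaction is 24.3 kcal/mol: the median of the members beside it. The calculation on this reaction itself puts the barrier at 25.7 kcal/mol. Among the card's barriers this one lies inside the span that holds eight of ten. At 1.4 kcal/mol too low, the estimate's miss is about as large as the card's mean error of 1.3 kcal/mol. At the saddle point, for C9-O7 eight of ten of the card's reactions have 2.03 Å to 2.13 Å, the card estimates 2.06 Å, and the calculation gives 2.04 Å; for C1-S3 eight of ten of the card's reactions have 2.44 Å to 2.61 Å, the card estimates 2.48 Å, and the calculation gives 2.48 Å.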